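When `[CH2-]/[N+](C)=C\C(C)=O` meets `C#Cc1ncco1`, which carbon of the alkyne ends up on which end of the other molecule?

Let us begin with what the two possible paths share. They start from the same pair of molecules, so write both with their labels: `C/[N+:4]([CH2-:1])=[CH:7]/[C:8](C)=[O:10]` and `c1coc([C:3]#[CH:2])n1`. In the drawing of the three-atom partner, C1 is a methylene end with a formal negative charge, and N4 carries a formal positive charge and a methyl group. N4 is doubly bonded to C7, and C7 holds a hydrogen and the acetyl group, whose carbonyl is C8 and O10. In the alkyne, C3 bears the oxazole ring, while C2 bears only a hydrogen. Each path makes two new carbon-carbon bonds, one at C1 and one at C7. Each product is a five-membered ring holding one nitrogen and four carbons, with one double bond in the ring. The triple bond C2-C3 drops to a double bond, and the double bond N4-C7 drops to a single bond, on either path.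

The fork lies in the orientation of the alkyne. The substituted carbon at unsubstituted carbon path is drawn as `C/[N+:4]([CH2-:1])=[CH:7]/[C:8](C)=[O:10].c1coc([C:3]#[CH:2])n1>>C[N:4]1[CH2:1][C:3](c2ncco2)=[CH:2][C@@H:7]1[C:8](C)=[O:10]`. Here C7-C2 forms and C1-C3 forms, which places the ring-bearing C3 next to the methylene carbon and gives `CC(=O)[C@H]1C=C(c2ncco2)CN1C`. The substituted carbon at substituted carbon path is drawn as `C/[N+:4]([CH2-:1])=[CH:7]/[C:8](C)=O.c1coc([C:3]#[CH:2])n1>>C[N:4]1[CH2:1][CH:2]=[C:3](c2ncco2)[C@H:7]1[C:8](C)=O`. Here C7-C3 forms and C1-C2 forms, which places C3 next to the acetyl-bearing carbon and gives `CC(=O)[C@@H]1C(c2ncco2)=CCN1C`.

A word on terms: bond orders are Wiberg bond orders in the IAO basis and charges are IAO charges, at B3LYP-D3(BJ)/def2-SVP. Three questions are open. How far have the new bonds come at each transition state? How high is each barrier? Can the two barriers separate the paths?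

Take the new bonds on the substituted carbon at unsubstituted carbon path. The transition state has the acetyl carbonyl s-cis to the N4-C7 bond, and C7-C2 has made 25% of its change in bond order at the transition state of the substituted carbon at unsubstituted carbon path, while C1-C3 has made 22% of its change in bond order. The substituted carbon at substituted carbon path also has that carbonyl s-cis at its transition state. There, C7-C3 has made 13% of its change in bond order at the transition state of the substituted carbon at substituted carbon path, while C1-C2 has made 31% of its change in bond order.

Now for the energies of these two structures. For everything that comes next, the setting, unless another is named: electronic energy, ωB97M-V/def2-TZVP//B3LYP-D3(BJ)/def2-SVP, the gas phase, with a barrier measured from the separated molecules. Set side by side, the barrier in electronic energy above the separated molecules at ωB97M-V/def2-TZVP//B3LYP-D3(BJ)/def2-SVP in the gas phase on the substituted carbon at unsubstituted carbon path, 3.5 kcal/mol, and that on the substituted carbon at substituted carbon path, 3.1 kcal/mol, are about the same. As a single gap, the barrier in electronic energy above the separated molecules at ωB97M-V/def2-TZVP//B3LYP-D3(BJ)/def2-SVP in the gas phase of the substituted carbon at substituted carbon path and that of the substituted carbon at unsubstituted carbon path lie 0.4 kcal/mol apart, which counts as about the same. Can a gap of that size name one path? The substituted carbon at substituted carbon path and the substituted carbon at unsubstituted carbon path lie too close to name a winner.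

What, then, sets the two transition states apart? Start with their place along the reaction coordinate: the transition state is early in both paths. Next, compare the balance between the two new bonds. C7-C2 and C1-C3 are about equally far along at the transition state of the substituted carbon at unsubstituted carbon path, whereas C1-C2 is further along than C7-C3 at the transition state of the substituted carbon at substituted carbon path.

Turn now to the atoms of the three-atom partner, where the two paths are about the same in the charge on C7 and the charge on C1, all at the transition state. The alkyne carbons deserve their own look. One path shows C2 with a charge of -0.19 e at the transition state of the substituted carbon at unsubstituted carbon path and C3 with a charge of -0.09 e. The other path shows C3 with a charge of -0.06 e at the transition state of the substituted carbon at substituted carbon path and C2 with a charge of -0.19 e.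

And what of the two ring products? The reaction energy in electronic energy between the separate, relaxed molecules of the two sides at ωB97M-V/def2-TZVP//B3LYP-D3(BJ)/def2-SVP in the gas phase on the substituted carbon at unsubstituted carbon path, -77.4 kcal/mol, and that on the substituted carbon at substituted carbon path, -77.2 kcal/mol, are about the same.

The optimised structures also come with energies of their own, and for those, the barrier in electronic energy above the separated molecules at B3LYP-D3(BJ)/def2-SVP in the gas phase on the substituted carbon at unsubstituted carbon path, 0.6 kcal/mol, is higher than that on the substituted carbon at substituted carbon path, -2.2 kcal/mol.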